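What the forecaster could see was the reaction as drawn, `O=[C:3](O)[OH:9].C=[CH:7]C>>C=[C:7](C)[C:3](=O)O.[OH2:9]`, together with the bonds that change, the level and the medium. Energies, lengths and charges from the calculation lay outside its view. Partner A is `C=[CH:7]C`, which bears H7 and C7, and partner B is `O=[C:3](O)[OH:9]`, which bears C3 and O9. In partner A, C7 is the central carbon of the three-carbon chain: it is double-bonded to the terminal carbon and bears a methyl group and H7. In partner B, C3 bears a carbonyl oxygen and two hydroxyl groups, and O9 belongs to one of those hydroxyl groups. Two bonds form, C7-C3 and H7-O9, and two break, C7-H7 and C3-O9. The reacting atoms make a ring of four atoms at the transition state.

The forecaster pictured a single exchange around that ring, with the hydrogen forced to migrate sideways with poor orbital overlap. It reasoned that the carbon-hydrogen bond on C7 would be strong and unpolarized, and that the methyl group would do nothing to acidify it. The forecaster thought that the two hydroxyl groups and the carbonyl oxygen on C3 would make it a sluggish electrophile toward a neutral alkene carbon. The departing hydroxyl group was expected to be a poor leaving group without protonation. Each of these features should add to the barrier. It guessed a figure for the barrier from them. The forecaster assumed that the bonds exchanged would be similar in strength. The saddle point should then sit roughly midway between the two ends. The forecaster expected C7-H7 to be stretched and H7-O9 to be still long at that point, and it guessed a length for each. It concluded that the transition state would be central.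

One convention applies to the energies from here on: the level is M06-2X/def2-TZVP//B3LYP-D3(BJ)/def2-SVP in the gas phase and the energies are given in electronic energy, unless something else is named; a barrier is counted from the separated molecules. To begin at the two ends of the equation, the calculation has a reaction energy in electronic energy between the separate, relaxed molecules of the two sides at M06-2X/def2-TZVP//B3LYP-D3(BJ)/def2-SVP in the gas phase that comes to 2.7 kcal/mol. The next question is what the climb to the saddle point is made of. The 29.8 kcal/mol of electronic energy to distort partner A, the 45.0 kcal/mol of electronic energy to distort partner B and the electronic interaction energy of -0.7 kcal/mol between them add up to the barrier of 74.1 kcal/mol in electronic energy above the separated molecules at B3LYP-D3(BJ)/def2-SVP in the gas phase. As for its height, in the calculation the barrier in electronic energy above the separated molecules in the gas phase, always with the saddle point and the minima on both sides as optimised at B3LYP-D3(BJ)/def2-SVP, comes to 74.1 kcal/mol at B3LYP-D3(BJ)/def2-SVP, 78.8 kcal/mol at ωB97M-V/def2-TZVP and 79.4 kcal/mol at M06-2X/def2-TZVP. The blind forecast of 62.0 kcal/mol for the barrier in electronic energy above the separated molecules at M06-2X/def2-TZVP//B3LYP-D3(BJ)/def2-SVP in the gas phase lies 17.4 kcal/mol under the calculated value.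

The ring itself comes next, beginning with the hydrogen in transit. For its bond to the carbon of partner A, the optimised structures set C7-H7 measuring 1.10 Å at the reactant end of the path beside C7-H7 measuring 1.37 Å at the transition state. The forecast of 1.35 Å for C7-H7 is 0.02 Å shorter than the calculated value and counts as a hit. For the bond that the same hydrogen makes to O9, they set H7-O9 measuring 0.97 Å at the product end of the path beside H7-O9 measuring 1.26 Å at the transition state. The forecast of 1.25 Å for H7-O9 is 0.01 Å shorter than the calculated value and counts as a hit. The heavy-atom side of the ring carries C7-C3 measuring 1.89 Å and C3-O9 measuring 1.63 Å.

How far each bond has come needs a measure of its own, and here charges are IAO charges and bond orders are Wiberg bond orders in the IAO basis, at B3LYP-D3(BJ)/def2-SVP. Charge moves between the partners: partner A has given up 0.21 e of charge at the transition state, and partner B has taken up 0.21 e of charge at the transition state. Within the ring, the bond order of C7-C3 at the transition state, 0.48, is larger than that of H7-O9, 0.38, and the bond order of C7-H7 at the transition state, 0.38, is smaller than that of C3-O9, 0.60. On average the four forming and breaking bonds stand at 49% of their change in bond order at the transition state. The blind forecast that the transition state would be central holds: the saddle point is central.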